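Look at the ring of six reacting atoms in `C=C/C=C/[c:6]1o[cH:2][cH:7][cH:5]1.CNC(=O)[CH:1]=[CH2:3]>>C=C/C=C/[C@@:6]12O[C@@H:2]([CH:7]=[CH:5]1)[C@H:1](C(=O)NC)[CH2:3]2`: C6, C5, C7 and C2 on one partner, C1 and C3 on the other. The step drawn here, read from left to right, is a Diels-Alder reaction. Now read off the bonds, as you would at the board. C6-C3 forms, and C2-C1 forms: those are the two new bonds. C5-C7 rises to a double bond, while C6-C5, C7-C2 and C3-C1 each drop to a single bond. The unsaturated side chain stands on C6, the methylcarbamoyl group on C1, and the transition state we follow is exo, with the amide carbonyl s-cis to the reacting C3-C1 double bond.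

So what do you want to know? How high is the barrier, where do you start counting, and what happens to the number when you change the level?

Let us fix the terms: unless something else is named, an energy here is an electronic energy at ωB97M-V/def2-TZVP on geometries from B3LYP-D3(BJ)/def2-SVP in the gas phase and a barrier is counted from the separated molecules. On those terms the climb is a 21.3 kcal/mol barrier above the separated molecules, in electronic energy at ωB97M-V/def2-TZVP//B3LYP-D3(BJ)/def2-SVP in the gas phase.

But where is your zero? The two partners also form a complex, and that minimum is a starting point of its own. The calculation places the same saddle point at a 26.9 kcal/mol barrier above the complex of the two partners, in electronic energy at ωB97M-V/def2-TZVP//B3LYP-D3(BJ)/def2-SVP in the gas phase. How far apart do the two zeros lie on the level used for the geometries? Counted from the complex of the two partners the barrier in electronic energy at B3LYP-D3(BJ)/def2-SVP in the gas phase is 8.2 kcal/mol higher than counted from the separated molecules. Keep basis-set superposition in mind: with a double-zeta basis, partners that sit close use each other's basis functions, so the complex and the saddle point both come out a few kcal/mol too low relative to the separated molecules.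

Next, keep the structures fixed and change only the method. What does each one give? On the geometries optimised at B3LYP-D3(BJ)/def2-SVP, the saddle point's and those of the minima on both sides, the barrier in electronic energy above the separated molecules in the gas phase comes to 20.4 kcal/mol at B3LYP-D3(BJ)/def2-SVP, 18.8 kcal/mol at M06-2X/6-31G(d), 24.2 kcal/mol at ωB97X-D/def2-TZVP and 21.3 kcal/mol at ωB97M-V/def2-TZVP.

Now hold two of these against the geometry's own level. From B3LYP-D3(BJ)/def2-SVP to M06-2X/6-31G(d)//B3LYP-D3(BJ)/def2-SVP the barrier, counted from the separated molecules, falls by 1.6 kcal/mol; both barriers are in electronic energy in the gas phase. From B3LYP-D3(BJ)/def2-SVP to ωB97X-D/def2-TZVP//B3LYP-D3(BJ)/def2-SVP the barrier, counted from the separated molecules, rises by 3.8 kcal/mol; both barriers are in electronic energy in the gas phase.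

And where does the step lead? You arrive at `C=C/C=C/[C@:6]12[CH:5]=[CH:7][C@H:2](O1)[C@H:1](C(=O)NC)[CH2:3]2`, a six-membered carbon ring with oxygen bridging C6 and C2. The step has a -3.1 kcal/mol reaction energy between the minima at the two ends of the path, in electronic energy at ωB97M-V/def2-TZVP//B3LYP-D3(BJ)/def2-SVP in the gas phase. The same path shows a 6.4 kcal/mol reaction energy between the minima at the two ends of the path, in electronic energy at B3LYP-D3(BJ)/def2-SVP in the gas phase.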